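Start with me at the reactant end of the path, with every bond as drawn: `CC(=O)[C@@:2]1([S@@:8](C)=[O:1])CCCC[CH2:5]1>>CC(=O)[C:2]1=[CH:5]CCCC1.C[S:8][OH:1]`. As drawn, from left to right, this step is a sulfoxide syn elimination.

Read the reactant with me, atom by atom. You have a six-membered carbon ring. One ring carbon, C2, holds two substituents: an acetyl group and the sulfur S8. S8 carries a methyl group and the oxygen O1. Right beside C2 in the ring stands C5, and C5 holds the hydrogen H5.

Now read the right-hand side. You find two products: the ring with a double bond between C5 and C2, the acetyl group still on C2, and a small molecule in which S8 holds a methyl group and O1, with the former H5 on O1.

So what has to happen? H5-C5 breaks. C2-S8 breaks. H5-O1 forms. C5-C2 rises to a double bond, and S8-O1 drops to a single bond. Notice that the acetyl group is drawn alike on both sides. Three matters stay open for you on this drawing: the height of the climb, the place of its top on the path, and the timing of the changes at H5.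

Two conventions come next. What follows is electronic energy at B3LYP-D3(BJ)/def2-SVP in the gas phase wherever nothing else is named, with each barrier counted from the minimum at the reactant end of the path. By bond order is meant the Wiberg bond order in the IAO basis.

Keep your eye on H5, O1 and S8. At 2% of the stretch of the path in which the bonds change the electronic energy at B3LYP-D3(BJ)/def2-SVP in the gas phase is 4.5 kcal/mol above the minimum at the reactant end of the path, with H5-O1 at 2.06 Å (bond order 0.04), H5-C5 at 1.10 Å (0.90), C2-S8 at 2.11 Å (0.67).

Where does the transition state lie? The transition state lies at 61% of the stretch of the path in which the bonds change. Its shape is s-trans: the non-reacting carbonyl group on C2 has its oxygen on the side of its bond to C2 away from the forming double bond C5-C2.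

How high does the climb reach? The calculation puts its top at a barrier in electronic energy above the minimum at the reactant end of the path at B3LYP-D3(BJ)/def2-SVP in the gas phase that comes to 16.7 kcal/mol. Next to it stands a barrier in electronic energy above the minimum at the reactant end of the path at ωB97M-V/def2-TZVP//B3LYP-D3(BJ)/def2-SVP in the gas phase that comes to 29.5 kcal/mol.

How far have the bonds come at that top? Judged by how far the bond changes have come at the transition state, 48% on average (under 40% early, over 60% late), the transition state is central; the per cent of the stretch says where it lies on the way, which is another measure.

Do H5-C5 and H5-O1 change one after the other, or together? Along the path H5-C5 and H5-O1 change together. Which of these two has come further at the transition state? H5-C5 and H5-O1 are about equally far along at the transition state. And where does C2-S8 reach the midpoint of its change? C2-S8 reaches half of its change at 54% of the stretch of the path in which the bonds change. Along the path the bonds change in one stage.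

Now return to H5, O1 and S8. At 100% of the stretch of the path in which the bonds change the electronic energy at B3LYP-D3(BJ)/def2-SVP in the gas phase is 0.5 kcal/mol above the minimum at the reactant end of the path, with H5-O1 at 0.99 Å (bond order 0.78), H5-C5 at 1.83 Å (0.08), C2-S8 at 2.82 Å (0.05). At 100% of that stretch the path is not yet at its end: the energy there lies 6.8 kcal/mol above the minimum at the product end of the path. Last comes a reaction energy in electronic energy between the minima at the two ends of the path at B3LYP-D3(BJ)/def2-SVP in the gas phase that comes to -6.3 kcal/mol. The def2-SVP basis is too small for the bonds of oxidised sulfur. With the geometries unchanged, a better level, ωB97M-V/def2-TZVP, gives this step a reaction energy of +1.6 kcal/mol.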